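Drawn as `c1ccc(CCCN2C[C@H:5]([O:3][C:9](=[O:1])C)[C@H:6]([C@@H](CO)C2)O)cc1>>C[C:9](=[O:3])[OH:1].c1ccc(cc1)CCCN1C[C@@H]([C:6](=[CH:5]C1)O)CO`, the step makes one bond, O1-H6, and breaks two, O3-C5 and C6-H6.

The drawing shows a loss of acetic acid from an acetate.

What sits on the reacting atoms? The reactant `C(CCN1C[C@H:5]([O:3][C:9](C)=[O:1])[C@H:6]([C@@H](CO)C1)O)c1ccccc1` is built on a six-membered ring with one nitrogen, and that nitrogen carries a phenylpropyl chain. C5 is a ring carbon and bears the acetate through O3. C6 is its ring neighbour and bears H6 and a hydroxyl group. The ring carbon on the other side of C6 carries a hydroxymethyl group. Within the acetate, C9 stands between the carbonyl oxygen O1 and the ester oxygen O3.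

What do the products look like? One is acetic acid, `[C:9](C)(=[O:3])[OH:1]`, with the former H6 on O1. The other is the ring `[CH:5]1=[C:6](O)[C@H](CN(CCCc2ccccc2)C1)CO`, which has lost the acetate. In the drawn structures, C9-O1 turns into a single bond and C9-O3 turns into a double bond. In the ring, C5-C6 becomes a double bond, and C6 keeps its hydroxyl group.

This leaves the questions on the saddle point. Is H6 nearer to C6 or to O1 there? How far has O3 moved from C5?

The drawn bonds need their reference lengths. The reactant has an O3-C5 distance of 1.44 Å in the path's first minimum and a C6-H6 distance of 1.09 Å in the path's first minimum, and the acetic acid has O1-H6 of length 0.98 Å at the product end of the path. The optimised saddle point has O1-H6 of length 1.41 Å and O3-C5 at 2.08 Å and C6-H6 at 1.25 Å in the transition state.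

Distances alone leave open how much bonding each pair of atoms shares, and for that a second measure comes in: the Wiberg bond orders were taken from GFN2-xTB. What do the three drawn bonds carry at the transition state? The calculation yields O1-H6 with a bond order of 0.28 in the transition state, O3-C5 with a bond order of 0.26 and C6-H6 with a bond order of 0.53.

What of the bonds that change only in order? The acetate unit has C9-O1 with a bond order of 1.43 and C9-O3 with a bond order of 1.48. The ring has C5-C6 with a bond order of 1.30.

Now the energy: how high is the barrier to this rearrangement of bonds, and how do the two sides compare?

The source of the energies and structures is OrbMol v2 (a neural network potential). The potential was built to copy ωB97M-V with def2-TZVPD. Every electronic energy carries a correction from a small network taught on like steps at the potential's target DFT level.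

For the energies, numbers mean gas-phase free energy (298 K and 1 atm, low modes treated after Grimme), measured from the starting minimum.

The calculation gives the step an activation barrier of 47.5 kcal/mol. The path was traced from a single initial conformer.

For the two sides, the computed balance is a -1.1 kcal/mol reaction energy, from the first minimum to the last, with the products still together as one complex. A hydrogen bond that is not drawn joins the former H6 to a hydroxyl oxygen at the end. The thermal terms come from the uncorrected potential.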